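The diene `[CH2:4]=[CH:5][C:7](=[CH2:3])C(F)(F)F` carries a trifluoromethyl group on C7, an inner carbon of its four-carbon chain, and both of its ends, C3 and C4, are methylene groups. In the alkene `C/[CH:8]=[CH:6]/C#N` the carbon C6 bears the cyano group and C8 bears a methyl group, on opposite sides of the double bond. Two bonds form, C4-C6 and C3-C8, so a six-membered carbocycle closes. In the same step C5-C7 rises to a double bond, and each of C4-C5, C7-C3 and C6-C8 drops to a single bond. The product is `C[C@@H]1CC(C(F)(F)F)=CC[C@H]1C#N`, and the saddle point is an endo ring of six reacting atoms.

The forecaster reasoned that both partners are poor in electrons. It reasoned that the trifluoromethyl group should make the diene a weaker nucleophile, so that the pairing with a cyano-bearing alkene would be weakened. The methyl group on C8 was expected to resist the approach at C3-C8 and to make the alkene a weaker electrophile. The barrier should therefore lie above that of an unsubstituted diene with the simplest cyano alkene. For the reaction energy, the forecaster argued that trading two pi bonds for two sigma bonds should release much energy, and it thought that the lost conjugation of both partners would take some of it back.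

An energy needs a convention: barriers are counted from the separated molecules; unless something else is named they are given in electronic energy, in the gas phase, at ωB97M-V/def2-TZVP//B3LYP-D3(BJ)/def2-SVP. The calculation finds a 20.8 kcal/mol barrier in electronic energy above the separated molecules at ωB97M-V/def2-TZVP//B3LYP-D3(BJ)/def2-SVP in the gas phase. On the height of the saddle point, the blind forecast of 22.0 kcal/mol for the barrier in electronic energy above the separated molecules at ωB97M-V/def2-TZVP//B3LYP-D3(BJ)/def2-SVP in the gas phase lies 1.2 kcal/mol over the calculated value and counts as a hit. The ring closure comes with a reaction energy of -48.7 kcal/mol in electronic energy between the separate, relaxed molecules of the two sides at ωB97M-V/def2-TZVP//B3LYP-D3(BJ)/def2-SVP in the gas phase. The blind forecast of -38.0 kcal/mol for the reaction energy in electronic energy between the separate, relaxed molecules of the two sides at ωB97M-V/def2-TZVP//B3LYP-D3(BJ)/def2-SVP in the gas phase lies 10.7 kcal/mol over the calculated value.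

The same saddle point can be quoted in other kinds of energy. As the next kind, going from electronic energy to electronic energy with zero-point energy at B3LYP-D3(BJ)/def2-SVP in the gas phase raises the barrier, counted from the separated molecules, by 1.7 kcal/mol. With the thermal terms, going from electronic energy to enthalpy at B3LYP-D3(BJ)/def2-SVP in the gas phase moves the barrier, counted from the separated molecules, by 0.9 kcal/mol, which counts as about the same. The harmonic free energy follows, and going from electronic energy to free energy (harmonic, 1 atm) at B3LYP-D3(BJ)/def2-SVP in the gas phase raises the barrier, counted from the separated molecules, by 14.5 kcal/mol. The standard state of a free energy is the concentration or pressure assigned to every species, one mole per litre being the usual choice for dissolved species in place of one atmosphere of gas. With that change of standard state the optimised structures yield a 33.4 kcal/mol barrier in free energy (harmonic, 1 M) above the separated molecules at ωB97M-V/def2-TZVP//B3LYP-D3(BJ)/def2-SVP in the gas phase. Treating the low modes after Grimme leads to a 36.2 kcal/mol barrier in free energy (low modes after Grimme, 1 atm) above the separated molecules at ωB97M-V/def2-TZVP//B3LYP-D3(BJ)/def2-SVP in the gas phase.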